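At the reactant end of the path two separate molecules stand side by side, and every bond is still as drawn. One is the diazo compound `C[CH:9]=[N+:2]=[N-:1]`, in which C9 carries a methyl group and a hydrogen and is doubly bonded to N2, while N2 is doubly bonded to the terminal N1. The other is the nitroalkene `C[C:8]([N+](=O)[O-])=[CH2:3]`, whose C3 is a methylene end and whose C8 carries both a methyl group and the nitro group. The product `C[C@@H:9]1[N:2]=[N:1][C@:8](C)([N+](=O)[O-])[CH2:3]1` is a five-membered ring holding two nitrogen atoms and three carbon atoms.

Reading the two sides against each other gives the bookkeeping. Two bonds form: C9-C3 forms between the two carbon ends, and N1-C8 forms between the terminal nitrogen and the substituted alkene carbon. C9-N2 drops to a single bond, and C3-C8 drops to a single bond as well. The five reacting atoms C9, N2, N1, C8 and C3 make up a ring of five atoms at the transition state.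

The drawn structures leave several matters open. How high is the barrier? Where on the path does the transition state lie? Do the two new bonds change together or one after the other? These can only be taken up with conventions in place: bond orders are Wiberg bond orders in the IAO basis, and energies are given in electronic energy at B3LYP-D3(BJ)/def2-SVP in the gas phase, unless something else is named, and a barrier is counted from the complex of the two partners.

The place to begin looking is on the reactant side of the path, at the two gaps that are to close, one between the carbon ends and one between nitrogen and carbon. In the calculation, 24% into the stretch of the path in which the bonds change, the electronic energy at B3LYP-D3(BJ)/def2-SVP in the gas phase stands at 8.2 kcal/mol above the complex of the two partners; C9-C3 is 2.28 Å long (bond order 0.26), N1-C8 is 2.54 Å long (0.12).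

The next matter is the position of the top of the profile. According to the computed path, the transition state comes at 33% of the stretch of the path in which the bonds change. The climb to it comes out as a 9.0 kcal/mol barrier in electronic energy above the complex of the two partners at B3LYP-D3(BJ)/def2-SVP in the gas phase. A single-point energy on the same geometry returns a 10.9 kcal/mol barrier in electronic energy above the complex of the two partners at ωB97M-V/def2-TZVP//B3LYP-D3(BJ)/def2-SVP in the gas phase.

Beyond the top, what remains to be inspected is again the pair of new contacts, now on the product side, along with the energy relative to the starting complex. There the optimised path shows that 74% into the stretch of the path in which the bonds change, the electronic energy at B3LYP-D3(BJ)/def2-SVP in the gas phase stands at 13.0 kcal/mol below the complex of the two partners; C9-C3 is 1.61 Å long (bond order 0.92), N1-C8 is 2.04 Å long (0.58).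

One question is still open, the one about the sequence of the two ring-closing bonds, and it is a matter on which the drawing of the product is silent, as both bonds appear there as ordinary single bonds. As for that sequence, along the path C9-C3 changes before N1-C8.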